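The bonds to be broken and made are read from the drawn reaction, `C[n:6]1[n:1][n:9][c:2](-c2ccc(Cl)cc2)[n:5]1>>C[N-:6][N+:5]#[C:2]c1ccc(Cl)cc1.[N:1]#[N:9]`. The step drawn here, read from left to right, is a loss of dinitrogen from a 2-substituted tetrazole to a nitrile imine. On the left stands one molecule, a tetrazole: a five-membered ring of four nitrogens and one carbon. Round this ring the labelled atoms run N6, N1, N9, C2, N5, with N5 bonded back to N6. A methyl group is attached at N6, and C2 carries a para-chlorophenyl group. On the right stand two molecules. One is dinitrogen, `[N:1]#[N:9]`, made up of N1 and N9. The other is the nitrile imine `C[N-:6][N+:5]#[C:2]c1ccc(Cl)cc1`, an open chain running from the methyl group through N6 and N5 to C2 and on to the chlorine-bearing aryl ring. Two bonds break: C2-N9 and N6-N1. No pair of atoms is newly joined on the product side. N1-N9 is drawn as a triple bond in dinitrogen, and C2-N5 is drawn as a triple bond in the open chain. N6 is drawn with a formal negative charge, and N5 with a formal positive charge. By reaction energy is meant the difference between the separate, relaxed molecules of the two sides; one set of geometries, optimised at B3LYP-D3(BJ)/def2-SVP, serves both levels; the comparison is of electronic energies in the gas phase. This step's reaction energy reads 24.6 kcal/mol at B3LYP/def2-SVP and 28.4 kcal/mol at B3LYP-D3(BJ)/def2-SVP, a shift of +3.8 kcal/mol. Over 274 counted steps of this class, shifts run from +2.9 kcal/mol to +4.3 kcal/mol in eight cases of ten, with a median of +3.6 kcal/mol; among those counted, this step lies inside that span. As to a further step of the class, the class's rule gives that step's reaction energy at B3LYP-D3(BJ)/def2-SVP as the one at B3LYP/def2-SVP plus 3.6 kcal/mol, allowing 0.7 kcal/mol (how far that span reaches from its median); the margin tells how well the one level can stand in for the other in this class, not how accurate either is. For this step the rule yields 24.6 kcal/mol plus 3.6 kcal/mol, that is 28.2 kcal/mol, where B3LYP-D3(BJ)/def2-SVP gives 28.4 kcal/mol; the two values lie 0.2 kcal/mol apart, inside the margin.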